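Question: for the addition `N#C[C:4]#[N+:9][O-:1].O=C/[CH:6]=[CH:5]/c1ccco1>>N#C[C:4]1=[N:9][O:1][C@H:5](c2ccco2)[C@H:6]1C=O`, how high is the barrier, how long are the two forming bonds at the transition state, and where on the path does that transition state lie?

On seeing the structures, the forecaster thought of a cycloaddition in which a three-atom unit adds across a carbon-carbon double bond. As drawn, the bonds C4-C6 and O1-C5 form, and a five-membered ring with one nitrogen and one oxygen atom results. To name the two molecules, partner A is `N#C[C:4]#[N+:9][O-:1]`, which bears O1, C4 and N9, and partner B is `O=C/[CH:6]=[CH:5]/c1ccco1`, which bears C5 and C6. Partner A carries a cyano group on C4. In partner B, C6 carries the aldehyde group and C5 the furan ring.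

The forecaster reasoned that the cyano group would leave C4 as the electron-seeking end of its molecule, with O1 as the electron-giving end. It reasoned that the aldehyde and the furan ring would polarise the double bond between them, and that C5 could carry positive character beside the furan ring. The forecaster judged additions of this kind to conjugated double bonds to be easy, and it expected the pairing of these two molecules to keep the climb from the complex small. It thought that the arrangement of the aldehyde would add next to nothing to the cost. Both new bonds were expected to be still long at the top of the path, so the transition state should lie early. Of the two distances, the one between the carbon atoms was expected to be the shorter.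

Now the calculation, beginning with the geometry. The reacting atoms form a ring of five atoms at the saddle point, which has a single imaginary frequency of 397i cm-1. The optimised structure shows C4-C6 measuring 2.18 Å at the transition state, against C4-C6 measuring 1.52 Å at the product end of the path. On this carbon-carbon distance, the blind forecast of 2.15 Å for C4-C6 at the transition state was 0.03 Å too short, which counts as a hit. The second contact comes out with O1-C5 measuring 2.46 Å, to be set beside O1-C5 measuring 1.48 Å at the product end of the path. The blind forecast of 2.40 Å for O1-C5 at the transition state was 0.06 Å too short, which counts as a hit.

The position of the transition state is a matter of bond orders, and here charges are IAO charges and bond orders are Wiberg bond orders in the IAO basis, at B3LYP-D3(BJ)/def2-SVP. In these terms C4-C6 has covered 30% of the way to its product bond order at the transition state, and O1-C5 has covered 19% of the way to its product bond order. Over both contacts, on average the two forming bonds stand at 24% of their change in bond order. As to where the saddle point stands on the path, the blind forecast that the transition state would be early holds: the transition state is early.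

The energies remain. Their convention is this: the level is ωB97M-V/def2-TZVP//B3LYP-D3(BJ)/def2-SVP in the gas phase and the energies are given in electronic energy, unless something else is named; a barrier is counted from the complex of the two partners. The ring closure as a whole comes with a -38.9 kcal/mol reaction energy in electronic energy between the minima at the two ends of the path at ωB97M-V/def2-TZVP//B3LYP-D3(BJ)/def2-SVP in the gas phase. The method matters for the climb: one of the functionals tried yields a barrier of 15.6 kcal/mol in electronic energy above the complex of the two partners at B3LYP-D3(BJ)/def2-SVP in the gas phase. Another leads to a barrier of 18.8 kcal/mol in electronic energy above the complex of the two partners at M06-2X/6-311+G(d,p)//B3LYP-D3(BJ)/def2-SVP in the gas phase. The reference calculation arrives at a barrier of 17.5 kcal/mol in electronic energy above the complex of the two partners at ωB97M-V/def2-TZVP//B3LYP-D3(BJ)/def2-SVP in the gas phase. For this quantity, the blind forecast of 13.0 kcal/mol for the barrier in electronic energy above the complex of the two partners at ωB97M-V/def2-TZVP//B3LYP-D3(BJ)/def2-SVP in the gas phase was 4.5 kcal/mol too low.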